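The forecaster's first thought on seeing the structures would go to the acetamido group on the furan ring and to the two fluorines next to the aldehyde. The reaction as drawn is `CC(=O)N[c:3]1o[cH:7][cH:6][cH:5]1.FC(F)[CH:8]=[O:1]>>CC(=O)N[C@@:3]12O[C@@H:7]([CH:6]=[CH:5]1)[C@H:8](C(F)F)[O:1]2`. C3 carries the acetamido nitrogen and the ring oxygen, and C7 is the other ring carbon bonded to that oxygen. C8 carries the difluoromethyl group and is doubly bonded to O1. Two bonds must form, C7-C8 and C3-O1. In the product C6-C5 rises to a double bond, C8-O1 drops to a single bond, and the former ring oxygen bridges C3 and C7. As drawn, from left to right, this step is a hetero-Diels-Alder reaction of a diene with a heterodienophile. Partner A is `CC(=O)N[c:3]1[cH:5][cH:6][cH:7]o1`, which bears C3, C5, C6 and C7, and partner B is `[O:1]=[CH:8]C(F)F`, which bears O1 and C8.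

What should these groups do to the two new bonds? The forecaster reasoned that the acetamido group would make C7 the nucleophilic end of the diene and leave C3 able to carry positive charge. It reasoned that the difluoromethyl group would make C8 a hard electrophilic carbon. The forecaster expected C7 to attack C8 first, with O1 closing onto C3 afterwards. The forecaster pictured a saddle point with C7-C8 already short and C3-O1 still long.

How high should the climb be? The forecaster thought that disturbing the furan ring would cost something, but that the match of the two partners and the fluorines on the aldehyde would keep the cost in check.

Where on the path should the saddle point lie? The forecaster argued that the groups able to stabilise charge would let the system get there with C7-C8 substantially formed and the ring largely intact. The forecaster concluded that the transition state would be early.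

Which orbitals of the two partners lie closest in energy? Partner A has the HOMO of partner A at -5.7 eV at B3LYP-D3(BJ)/def2-SVP and the LUMO of partner A at -0.3 eV at B3LYP-D3(BJ)/def2-SVP. Partner B has the HOMO of partner B at -7.9 eV at B3LYP-D3(BJ)/def2-SVP and the LUMO of partner B at -1.9 eV at B3LYP-D3(BJ)/def2-SVP. The gap from the HOMO of partner A to the LUMO of partner B at B3LYP-D3(BJ)/def2-SVP, 3.8 eV, is smaller than the gap from the HOMO of partner B to the LUMO of partner A at B3LYP-D3(BJ)/def2-SVP, 7.6 eV.

What does the climb itself cost? The setting, unless another is named: electronic energy, ωB97X-D/def2-SVP//B3LYP-D3(BJ)/def2-SVP, the gas phase, with a barrier measured from the separated molecules. The barrier in electronic energy above the separated molecules in the gas phase, always with the saddle point and the minima on both sides as optimised at B3LYP-D3(BJ)/def2-SVP, comes to 8.7 kcal/mol at B3LYP-D3(BJ)/def2-SVP, 14.0 kcal/mol at B3LYP/6-31G(d), 11.0 kcal/mol at ωB97M-V/def2-TZVP, 13.9 kcal/mol at ωB97X-D/def2-TZVP and 10.3 kcal/mol at ωB97X-D/def2-SVP. The blind forecast of 13.0 kcal/mol for the barrier in electronic energy above the separated molecules at ωB97X-D/def2-SVP//B3LYP-D3(BJ)/def2-SVP in the gas phase proved 2.7 kcal/mol too high.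

And where does the product lie relative to the two partners? The calculation assigns the step a -8.6 kcal/mol reaction energy between the separate, relaxed molecules of the two sides, in electronic energy at ωB97X-D/def2-SVP//B3LYP-D3(BJ)/def2-SVP in the gas phase.

What motion carries the system over the saddle point? The computed transition state is the exo one, with the reacting atoms in a ring of six. The optimised structure has a single imaginary frequency of 324i cm-1. Of the stretching of the two forming bonds in the imaginary mode, C7-C8 makes up 61%. Of the stretching of the two forming bonds in the imaginary mode, C3-O1 makes up 39%.

How long are the new bonds at that point? For the carbon-carbon bond the path ends with C7-C8 at 1.57 Å at the product end of the path, and the saddle point has C7-C8 at 1.81 Å at the transition state. The forecast of 2.05 Å for C7-C8 proved 0.24 Å too long. The carbon-oxygen bond shows C3-O1 at 1.48 Å at the product end of the path, against C3-O1 at 2.16 Å at the transition state. The forecast of 2.50 Å for C3-O1 proved 0.34 Å too long.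

The bond orders are of Wiberg's kind, in the IAO basis and the charges are IAO charges, at B3LYP-D3(BJ)/def2-SVP. The two new bonds appear at the saddle point as C7-C8 with a bond order of 0.63 at the transition state and C3-O1 with a bond order of 0.25. Around the ring, the same structure shows C6-C5 with a bond order of 1.63, C7-C6 with a bond order of 1.17 and C5-C3 with a bond order of 1.20. The carbonyl group has C8-O1 with a bond order of 1.34.

What happens to the charges on the four reacting atoms? The ring carbon bearing the nitrogen starts with 0.29 e on C3 at the reactant end of the path and then carries 0.40 e on C3 at the transition state. At the other end of the ring the values are -0.02 e on C7 at the reactant end of the path and 0.03 e on C7 at the transition state. The aldehyde carbon has 0.23 e on C8 at the reactant end of the path, then 0.11 e on C8 at the transition state. The aldehyde oxygen has -0.35 e on O1 at the reactant end of the path, then -0.55 e on O1 at the transition state.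

Where, then, does the saddle point stand on the path? C7-C8 has covered 66% of the way to its product bond order, and C3-O1 has covered 28% of the way to its product bond order. On average the two forming bonds stand at 47% of their change in bond order. The blind forecast that the transition state would be early does not hold: this is a central transition state.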